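`C[C:1](c1ccc(C2=CN3CCC2CC3)o1)=[O:7].[FeH2:8]<-1<-2(<-[NH:9](CC[P:6]2(C(C)C)C(C)C)CC[P:2]1(C(C)C)C(C)C)<-[C-]#[O+]`

My organic partner is a ketone. C1 carries a methyl group and a furan ring, and O7 sits on C1. The furan is a five-membered ring with one oxygen, and it also bears a bicyclic amine built from six-membered rings that share their nitrogen, with a carbon-carbon double bond beside that nitrogen. The drawing gives the ketone no bond to Fe8. Here is the whole step: `C[C:1](c1ccc(C2=CN3CCC2CC3)o1)=[O:7].[FeH2:8]<-1<-2(<-[NH:9](CC[P:6]2(C(C)C)C(C)C)CC[P:2]1(C(C)C)C(C)C)<-[C-]#[O+]>>C[C@@H:1](c1ccc(C2=CN3CCC2CC3)o1)[O-:7].[FeH+:8]<-1<-2(<-[C-]#[O+])<-[P:2](C(C)C)(CC[NH:9]1CC[P:6]2(C(C)C)C(C)C)C(C)C`.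

Behind both energies and geometries stands OrbMol v2, which is a neural network potential. At the start the two drawn molecules make up one complex. In the starting complex Fe8 holds carbon monoxide and an amine pincer with two diisopropylphosphino arms. I read P2, P6 and N9 on Fe8, along with H8a and H8b, and I find H9 on N9. In the drawing an arrow marks a bond for which the ligand gives both electrons. The step is a hydride transfer from iron to a carbonyl carbon, which gives an ion pair. In the drawing C1-H8a forms, and Fe8-H8a breaks. At the end C1 is a stereocentre carrying the former H8a, the drawn charges sit on O7 and Fe8, and H8b remains on the metal.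

The drawing leaves me some questions. Which spin state do I carry along? The complex was taken as a singlet throughout. Does H9 travel with H8a? H9 stays on N9, and at the end it holds O7 in an ion pair, and its own move was not followed. What can I say about geometry at each point? No bond lengths are given for the start and the end, as too few were checked.

How far has H8a gone at the transition state? C1-H8a is 1.57 Å at the saddle, and Fe8-H8a measures 1.68 Å at the saddle. Has O7 met H9 there? O7···H9 is 1.98 Å at the saddle, and N9-H9 reads 1.03 Å in the transition structure. What about the carbonyl and the metal? O7-C1 is 1.26 Å at the saddle. Fe8-N9 is 2.07 Å in the transition structure, and Fe8-P2 is 2.24 Å in the transition structure. Fe8-P6 reads 2.20 Å in the transition state, and at the transition state Fe8-H8b is 1.53 Å. Does H8a part from iron entirely? At the end H8a still bridges to Fe8, though no bond is drawn.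

Now the energies. OrbMol v2 approximates ωB97M-V/def2-TZVPD; a small network trained at this level on similar steps corrected its electronic energies. I keep one caution beside them: the electronic energies hold no zero-point energy, and a hydrogen moves in this step. Counting starts at the starting minimum, in gas-phase electronic energy. The step passes through a saddle point 10.3 kcal/mol above the start. Just one starting conformer and arrangement of the partners was followed. The end lies 7.8 kcal/mol above the start. From there I read off a return barrier of 2.5 kcal/mol. One barrier of the step, forward or back, is near the error of the method.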